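`CC(=O)O/[CH:9]=[CH:4]/[CH:7]=[CH2:1].N#C[CH:6]=[CH2:3]>>CC(=O)O[C@H:9]1[CH:4]=[CH:7][CH2:1][C@H:6](C#N)[CH2:3]1`

`CC(=O)O/[CH:9]=[CH:4]/[CH:7]=[CH2:1].O=[N+]([O-])[CH:6]=[CH2:3]>>CC(=O)O[C@H:9]1[CH:4]=[CH:7][CH2:1][C@H:6]([N+](=O)[O-])[CH2:3]1`

One class holds both reactions shown: taken from left to right as drawn, either one is a Diels-Alder reaction.

What stays the same in the cyano member and the nitro member is the four-carbon chain: C1, C7, C4 and C9 in a row, drawn with double bonds at C1-C7 and C4-C9, with an acetate ester joined to C9 through its oxygen. On the left-hand side of each reaction, this chain stands as a separate molecule beside a two-carbon alkene, C3 and C6, with a double bond at C6-C3 and a methylene end at C3. On the right-hand side there is one molecule, built on a six-membered ring of carbons: C1, C7, C4, C9, C3 and C6. Two new bonds close that ring: C1-C6 forms and C9-C3 forms. C1-C7, C4-C9 and C6-C3 each drop to a single bond, and C7-C4 rises to a double bond. No link between two atoms is lost outright. The one change between the members is the group on C6: a cyano group in the cyano member, a nitro group in the nitro member. On the left-hand side, that group sits on a carbon of the C6-C3 double bond. On the right-hand side, it sits on ring atom C6, directly on the carbon that carries the new C1-C6 bond, with C3 next to it.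

Either member's reaction energy is a difference between the separate, relaxed molecules of the two sides: right-hand side less left-hand side; neither the kind of energy nor the medium changes: each number is an electronic reaction energy in the gas phase; which member has the lower, that is the more negative, reaction energy is said only for differences above 1.0 kcal/mol; structures are not part of the comparison: reactants and products are those optimised at B3LYP-D3(BJ)/def2-SVP for both levels.

The cyano member has a reaction energy of -45.6 kcal/mol at M06-2X/def2-TZVP, the nitro member one of -48.6 kcal/mol: a difference of 3.0 kcal/mol, and the nitro member lies lower.

Taken at ωB97M-V/def2-TZVP, the reaction energy is -48.3 kcal/mol in the cyano member's case and -51.2 kcal/mol in the nitro member's; the nitro member's reaction energy is the lower of the two, by 2.9 kcal/mol.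

The difference, the nitro member's reaction energy less the cyano member's, is itself a reaction energy: that of a formal exchange, the nitro member's reaction run forwards and the cyano member's run backwards.

Putting ωB97M-V/def2-TZVP in place of M06-2X/def2-TZVP shifts the cyano member's reaction energy by -2.7 kcal/mol and the nitro member's by -2.6 kcal/mol; the difference between the two changes by 0.1 kcal/mol, from -3.0 kcal/mol to -2.9 kcal/mol.

For this class the count runs over 3,579 pairs, which draw on 3,823 reactions: by size, reaction energies shift by 2.6 kcal/mol in the median and differences change by 0.2 kcal/mol; eight in ten differences change by no more than 0.4 kcal/mol; 2,149 pairs can be ranked at M06-2X/def2-TZVP, and at ωB97M-V/def2-TZVP the ranking is unchanged in 2,058, reversed in none and lost, as too close, in 91; this pair was itself counted.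

For one more pair from the class, estimate the difference at ωB97M-V/def2-TZVP by the one at M06-2X/def2-TZVP; eight times out of ten the two lie within 0.4 kcal/mol; of the 2,149 ranked pairs the ranking survives in 2,058; one reaction energy alone shifts by 2.6 kcal/mol in the median, at least double the 0.2 kcal/mol of a difference; what is measured is the change of level, not the error of either level.

Held against that rule, this pair's difference changes by 0.1 kcal/mol, within the rule's 0.4 kcal/mol; at M06-2X/def2-TZVP as at ωB97M-V/def2-TZVP, the lower reaction energy belongs to the nitro member.

How often such an estimate holds was counted on some computed cases of the class; for further cases it may hold less often.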